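At the reactant end of the path I have two molecules in hand, `C=[N+]([O-])C1CC1` and `CC#CCOC(C)=O`, with every bond still as drawn. The step to follow is `C1CC1[N+:3](=[CH2:1])[O-:2].CC(=O)OC[C:4]#[C:9]C>>CC(=O)OC[C:4]1=[C:9](C)[O:2][N:3](C2CC2)[CH2:1]1`. As drawn, from left to right, this step is a 1,3-dipolar cycloaddition of a nitrone to an alkyne.

Anyone who has to put this ring together starts with the drawing. In the nitrone, C1 is a methylene carbon double-bonded to N3. N3 carries the positive charge and the cyclopropyl group, and O2, bonded to N3, carries the negative charge. In the alkyne, C4 and C9 are the two carbons of the triple bond. C9 bears a methyl group, and C4 bears a methylene group tied to the acetate ester.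

Two new bonds form, C1-C4 and O2-C9. C1-N3 drops to a single bond, and C4-C9 goes from a triple bond to a double bond. The product `CC(=O)OC[C:4]1=[C:9](C)[O:2][N:3](C2CC2)[CH2:1]1` holds a five-membered ring in which oxygen and nitrogen are neighbours. Walking round that ring as drawn, the atoms are C1, N3, O2, C9 and C4, and then back to C1. O2 ends up on the carbon with the methyl group, and C1 on the carbon with the ester arm. C1 keeps its two hydrogens and becomes the ring methylene between N3 and C4. The cyclopropyl group stays on N3, and the formal charges on N3 and O2 are gone. The acetate ester appears unchanged on both sides of the arrow.

For a synthetic chemist, the open matters are how high the climb is and where on the path its top lies. Here the level is B3LYP-D3(BJ)/def2-SVP in the gas phase, energies are told in electronic energy and a barrier is measured from the complex of the two partners, save where something else is named. The bond orders are of Wiberg's kind, in the IAO basis and the charges are IAO charges.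

The atoms to watch are C1 and C4, and O2 and C9: at 4% of the stretch of the path in which the bonds change, the electronic energy at B3LYP-D3(BJ)/def2-SVP in the gas phase is 9.6 kcal/mol above the complex of the two partners, with C1-C4 at 2.63 Å (bond order 0.06), O2-C9 at 2.52 Å (0.06).

How high is the top of the climb? The calculation puts the step at an 18.6 kcal/mol barrier in electronic energy above the complex of the two partners at B3LYP-D3(BJ)/def2-SVP in the gas phase. Beside that figure stands a 20.9 kcal/mol barrier in electronic energy above the complex of the two partners at ωB97M-V/def2-TZVP//B3LYP-D3(BJ)/def2-SVP in the gas phase.

Where does the transition state lie? The transition state is reached at 41% of the stretch of the path in which the bonds change. Now back to C1 and C4, and to O2 and C9: at 41% of the stretch of the path in which the bonds change, the electronic energy at B3LYP-D3(BJ)/def2-SVP in the gas phase is 18.6 kcal/mol above the complex of the two partners, with C1-C4 at 2.12 Å (bond order 0.38), O2-C9 at 2.18 Å (0.29).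

The path goes on beyond the point at 41% of that stretch: the energy there is still 56.7 kcal/mol above the minimum at the product end of the path. For the whole step there is a reaction energy that comes to -38.1 kcal/mol in electronic energy between the minima at the two ends of the path at B3LYP-D3(BJ)/def2-SVP in the gas phase.

How far have the two forming bonds come at the transition state? The two forming bonds have made 33% of their change in bond order at the transition state, on average: by that measure (under 40% early, over 60% late) it is early; where it lies on the way, in per cent of the stretch, is another measure.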